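`C[Si](C)(C)/[CH:4]=[CH:3]/[CH2:9][B:2](Cl)Cl>>C[Si](C)(C)[C@H:4]([CH:3]=[CH2:9])[B:2](Cl)Cl` and `C/[CH:4]=[CH:3]/[CH2:9][B:2](Cl)Cl>>C[C@@H:4]([CH:3]=[CH2:9])[B:2](Cl)Cl`

Read from left to right, both reactions drawn here are of one class: each is a 1,3-borotropic shift of an allylboron compound.

One group separates the two structures: the group on C4 is trimethylsilyl in the trimethylsilyl member and methyl in the methyl member. The rest of the drawing is shared. Each reactant has an allyl chain of C9, C3 and C4, with the double bond between C3 and C4, drawn trans. C9 is a methylene carbon bonded to boron, B2, and B2 carries two chlorine atoms. C4 carries one hydrogen and the varied group. In both reactions B2-C4 forms and B2-C9 breaks, which puts the boron at the other end of the allyl chain. C3-C4 drops to a single bond and C9-C3 rises to a double bond. The chlorine atoms stay on B2 throughout. The varied group stands directly on C4, an atom that gains a bond; in the trimethylsilyl member it is attached through silicon. Each product has a methylene end at C9, double-bonded to C3. C4 is a stereocentre in each product, bearing hydrogen, B2, C3 and the varied group. The trimethylsilyl member's product has silicon and boron on one carbon, and the methyl member's product has a methyl group and boron on one carbon.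

Both media are asked on one set of geometries, optimised in the gas phase; which barrier is the lower is said only for gaps over 1.0 kcal/mol; a barrier means, for both members, the height above the reactant at its lowest located minimum; electronic energy and the level B3LYP-D3(BJ)/def2-SVP hold for every barrier here.

For the trimethylsilyl member the barrier in the gas phase is 21.2 kcal/mol, for the methyl member it is 24.4 kcal/mol, a gap of 3.2 kcal/mol with the trimethylsilyl member as the lower.

The trimethylsilyl member comes to a barrier of 18.4 kcal/mol in a conductor-like polarizable continuum model of acetonitrile, the methyl member to one of 21.1 kcal/mol: the two lie 2.7 kcal/mol apart, and the trimethylsilyl member has the lower barrier.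

Between the gas phase and the conductor-like model of acetonitrile the two barriers move by -2.8 kcal/mol (the trimethylsilyl member) and -3.3 kcal/mol (the methyl member); with its sign, as the methyl member's barrier less the trimethylsilyl member's, the gap reads +3.2 kcal/mol and then +2.7 kcal/mol: a move of 0.5 kcal/mol.

Over 90 counted pairs, made of 91 reactions of this class, the same change of medium moves a barrier by 0.5 kcal/mol in the median and a pair's gap by 0.2 kcal/mol, sizes without sign; eight of ten gaps move by 0.4 kcal/mol or less; counted over the 56 pairs whose gap is called in the gas phase: the same order in the conductor-like model of acetonitrile in 54, the other order in none, too close to call in 2; this pair is among those counted.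

Should a further pair of this class come up, the gap in the gas phase stands for the gap in the conductor-like model of acetonitrile, give or take 0.4 kcal/mol in eight cases of ten; a single barrier is another matter: its median move, 0.5 kcal/mol, is at least twice the gap's, 0.2 kcal/mol; these numbers leave aside how near the continuum model comes to the truth.

This pair's own move of the gap, 0.5 kcal/mol, lies beyond the 0.4 kcal/mol of eight in ten; the order of the two holds, with the trimethylsilyl member the lower in the gas phase as in the conductor-like model of acetonitrile.

How often such an estimate holds was counted on some computed cases of the class; for further cases it may hold less often.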